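Bonds to make and break, read straight off the drawing: `O=[c:2]1[o:5][n:1][c:6](-[c:8]2cccc(C3CCC3)c2)[o:7]1>>O=[C:2]=[O:5].c1cc(C2CCC2)c[c:8]([N:1]=[C:6]=[O:7])c1`. As drawn, from left to right, this step is a loss of carbon dioxide from a dioxazolone to an isocyanate (the Lossen type).

Three bonds break: C8-C6, N1-O5 and C2-O7. One bond forms: C8-N1. C6-O7 rises to a double bond, and O5-C2 rises to a double bond too.

Note to self, the reactant atom by atom. It is a neutral five-membered ring, and going round it gives C2, O5, N1, C6, O7, with O7 bonded back to C2. C2 stands between the two ring oxygens O5 and O7 and carries a third oxygen, unlabelled, outside the ring, by a double bond. N1 is bonded to O5 on one side and to C6 on the other, and it carries no further group. C6 has N1 and O7 as ring neighbours, and its one substituent is a benzene ring, attached through C8. C8 is a carbon of that benzene ring and bears no hydrogen. The benzene ring has one further substituent, a cyclobutyl group, meta to C8; none of the bonds of that four-membered ring changes in this step.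

Where the changes lie: C8-C6 is outside the ring, while N1-O5 and C2-O7 are ring bonds. Cutting those two ring bonds divides the ring into two fragments, one holding C2 and O5, the other holding N1, C6 and O7. C8 and N1 are both bonded to C6 as drawn, which is how C8-N1 joins two atoms with one atom between them in the reactant.

The product side is two molecules. In carbon dioxide, C2 bears O5 and the unlabelled oxygen, each by a double bond. In the isocyanate, the benzene ring now bears N1 at C8, N1 is doubly bonded to C6, and C6 is doubly bonded to O7.

In this class one molecule passes through the saddle point; level, geometries and harmonic frequencies: B3LYP-D3(BJ)/def2-SVP; an ideal gas, 298.15 K, 1 atm; barriers count from the reactant at its lowest located minimum. Added here are the changes in zero-point energy and thermal enthalpy and the entropy term, which is minus the temperature times the change in entropy. The barrier goes from 42.2 kcal/mol in electronic energy to 37.5 kcal/mol in free energy: by -4.7 kcal/mol. By itself the entropy term is -2.2 kcal/mol: on one molecule's way to the saddle point, translation and nearly all rotation stay as they were. 233 reactions counted for the class: a median correction of -4.2 kcal/mol, four in five between -4.8 kcal/mol and -3.7 kcal/mol; here it lies inside that range. What to try on a further reaction of the class: take off 4.2 kcal/mol, allow a margin of 0.6 kcal/mol; at least four cases in five stayed inside that. 42.2 kcal/mol less 4.2 kcal/mol leaves 38.0 kcal/mol; computed: 37.5 kcal/mol; the gap, 0.5 kcal/mol, lies inside the margin.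

How often such an estimate holds was counted on some computed cases of the class; for further cases it may hold less often.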